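Start with what is drawn. The alkene `[CH2:7]=[C:1](C)C1CC1` has its two substituents, a methyl group and a cyclopropyl group, both on C1, and its other end, C7, is a bare methylene. The nitrile ylide `[CH:8]#[N+:4][CH2-:3]` is a small three-atom unit with no substituents: C8 carries one hydrogen and is triply bonded to N4, which bears the formal positive charge, and C3 is a methylene end with the formal negative charge.

Each end of the ylide can go to either end of the alkene, so there are two ways to close a ring. Both ways give a five-membered ring with a carbon-nitrogen double bond in it. On path 1, C8-C7 forms and C3-C1 forms: `[CH:8]#[N+:4][CH2-:3].C[C:1](C1CC1)=[CH2:7]>>C[C@@:1]1(C2CC2)[CH2:3][N:4]=[CH:8][CH2:7]1`. On path 2 the pairing is swapped, and C8-C1 forms and C3-C7 forms: `[CH:8]#[N+:4][CH2-:3].C[C:1](C1CC1)=[CH2:7]>>C[C@@:1]1(C2CC2)[CH:8]=[N:4][CH2:3][CH2:7]1`. On either path C1-C7 drops to a single bond. In `C[C@:1]1(C2CC2)[CH2:7][CH:8]=[N:4][CH2:3]1`, from path 1, the carbon with the two groups is bonded to the ring methylenes C3 and C7. In `C[C@@:1]1(C2CC2)[CH:8]=[N:4][CH2:3][CH2:7]1`, from path 2, that carbon is bonded to C7 and to C8, the carbon of the carbon-nitrogen double bond.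

From the structures one would expect the pairing of path 2 to be the natural one. The forecaster reasoned that the carbanion-like end C3 would go to C7 as the most accessible position. The forecaster mistakenly inferred that any lag between the two forming bonds should then leave partial positive character on C1, though a carbanion bonding first to C7 would leave C1 partly negative. The forecaster argued that the methyl and cyclopropyl groups would delocalise that supposed positive charge. Path 1 should bring C3 straight onto the substituted C1 and into contact with both groups. Any charge would then have to sit on the primary C7, and the forecaster thought that nothing would stabilise it there. The forecaster expected that both factors would raise the barrier of path 1. The forecaster judged that path 2 would have the lower barrier.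

Energies are given in electronic energy at ωB97M-V/def2-TZVP//B3LYP-D3(BJ)/def2-SVP in the gas phase, unless something else is named, and a barrier is counted from the separated molecules. On the two barriers, the blind forecast that path 2 would have the lower barrier does not hold: the barrier in electronic energy above the separated molecules at ωB97M-V/def2-TZVP//B3LYP-D3(BJ)/def2-SVP in the gas phase on path 2, 9.7 kcal/mol, and that on path 1, 10.5 kcal/mol, are about the same. Put as one gap, the barrier in electronic energy above the separated molecules at ωB97M-V/def2-TZVP//B3LYP-D3(BJ)/def2-SVP in the gas phase of path 1 and that of path 2 lie 0.8 kcal/mol apart, which counts as about the same. Path 2 and path 1 lie too close to name a winner.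

What do the two transition states look like? Each has two new carbon-carbon bonds to inspect, and the useful question for each bond is how far it has come. The bond orders are of Wiberg's kind, in the IAO basis, at B3LYP-D3(BJ)/def2-SVP. Take path 1: C8-C7 has covered 26% of the way to its product bond order at the transition state of path 1, and C3-C1 has covered 25% of the way to its product bond order. At the transition state of path 1, C8-C7 and C3-C1 are about equally far along. Path 2 has its own pair of bonds: C8-C1 has covered 24% of the way to its product bond order at the transition state of path 2, and C3-C7 has covered 26% of the way to its product bond order. C3-C7 and C8-C1 are about equally far along at the transition state of path 2. Seen across both, the transition state is early in both paths. Setting the paths side by side, the two paths are about the same in the mean share of their change in bond order that the two forming bonds have made and the synchronicity, all at the transition state.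

The two products are isomers, with the same atoms joined in a different order. Placed next to each other, the reaction energy in electronic energy between the separate, relaxed molecules of the two sides at ωB97M-V/def2-TZVP//B3LYP-D3(BJ)/def2-SVP in the gas phase on path 2, -74.2 kcal/mol, and that on path 1, -74.5 kcal/mol, are about the same. A second reading of the two barriers remains: the barrier in electronic energy above the separated molecules at B3LYP-D3(BJ)/def2-SVP in the gas phase on path 2, 6.9 kcal/mol, and that on path 1, 7.6 kcal/mol, are about the same.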